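The ring carbons carry their atom labels in this drawing: `C[C:9]1=[C:2](C(F)(F)F)[CH2:4][CH:7]=[CH:6][CH2:10]1>>C[c:9]1[c:2](C(F)(F)F)[cH:4][cH:7][cH:6][cH:10]1.[H][H]`. As drawn, from left to right, this step is a loss of dihydrogen from a cyclohexa-1,4-diene to an arene. H4-H10 is the one bond that forms, and it joins two hydrogens from different ring carbons. C4-H4 breaks at one of these carbons and C10-H10 at the other. The reactant is a six-membered ring with two double bonds, C2-C9 and C6-C7, and two methylene carbons, C4 and C10, which stand opposite each other with two ring atoms between them on either path. C9 bears a methyl group and its neighbour C2 bears a trifluoromethyl group. C4 is bonded to C2, and C10 is bonded to C9. C4-C2, C4-C7, C9-C10 and C10-C6 are single bonds in the diene, and each gains double-bond character in the arene. C2-C9 and C6-C7 are drawn double in the diene and become ring bonds of the arene, drawn alike with the other four. The second product is dihydrogen, made up of H4 and H10. All barriers rest on electronic energies from B3LYP-D3(BJ)/def2-SVP; a solvent model enters by single points alone, on the geometries optimised in the gas phase; a barrier is counted from the reactant at its lowest located minimum. This step has a barrier of 45.9 kcal/mol in a conductor-like polarizable continuum model of acetonitrile and one of 46.4 kcal/mol in the SMD (solvation model based on density) continuum model of acetonitrile: the change of model shifts the barrier by +0.5 kcal/mol. Looking at all 117 counted steps of this class, a median shift of +0.3 kcal/mol is found, and a span of +0.2 kcal/mol to +0.3 kcal/mol for eight of ten; this step, itself counted, lies above that span. Where a further step of this class comes in, the class's rule gives that step's barrier in the SMD model of acetonitrile as the one in the conductor-like model of acetonitrile plus 0.3 kcal/mol, plus or minus 0.1 kcal/mol, the span's greatest distance from the median; that margin is on the change of model alone. Taking this step as the case, 45.9 kcal/mol plus 0.3 kcal/mol is 46.2 kcal/mol, beside 46.4 kcal/mol computed in the SMD model of acetonitrile, and that leaves 0.2 kcal/mol, outside the margin; with nothing added the gap would be 0.5 kcal/mol.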